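What could the forecaster see, and what was hidden from it? It had the two drawn structures, the open chain `C/[C:8](N)=[N:9]/[CH:1]=[CH2:3]` and the ring `C[C:8]1(N)[N:9]=[CH:1][CH2:3]1`, together with the bonds that change. It had no energy, no length and no bond order. As drawn, C8 carries a methyl group and an amino group and is doubly bonded to N9. N9 is singly bonded to C1, and C1 is doubly bonded to the methylene end C3. In the ring, C8-C3 forms. C1-C3 drops to a single bond, C1-N9 rises to a double bond, and C8-N9 drops to a single bond. The drawn ring has four members.

From these structures the forecaster reasoned that this would be a thermal ring closure of a conjugated four-atom chain. It reasoned that the open chain should lose its conjugation on closing, and that the donation of the amino group into the neighbouring double bond should be lost as well. The forecaster concluded that the closure should cost energy overall, and that the transition state should therefore look like the ring and come late. It expected a barrier like that of related carbon-chain closures, and it thought that the lost conjugation should push this barrier up somewhat. The new bond was expected to be already fairly short at the transition state.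

What has to be known first is the geometry at the saddle point, where the reacting atoms form a ring of four atoms. The optimised structure has C8-C3 measuring 2.18 Å at the transition state. On this distance, the forecast of 2.15 Å for C8-C3 was 0.03 Å too short, which counts as a hit. For scale, the finished ring shows C8-C3 measuring 1.59 Å at the product end of the path.

A length alone does not tell how far the bonding has come, and for that a definition is needed: by bond order is meant the Wiberg bond order in the IAO basis, by charge the IAO charge, at B3LYP-D3(BJ)/def2-SVP. The calculation finds C8-C3 with a bond order of 0.47 at the transition state, and C8-C3 stands at 48% of its change in bond order. The other three ring bonds appear as C1-C3 with a bond order of 1.28, C1-N9 with a bond order of 1.65 and C8-N9 with a bond order of 1.17. As to the course of the path, the path runs in one stage. Where along it does the saddle point lie? The blind forecast that the transition state would be late does not hold: this is a central transition state.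

How high is the climb, and against which reference? The convention comes before the figure: the level is ωB97M-V/def2-TZVP//B3LYP-D3(BJ)/def2-SVP in the gas phase and the energies are given in electronic energy, unless something else is named; a barrier is counted from the minimum at the reactant end of the path. Between chain and ring the computed profile has a reaction energy in electronic energy between the minima at the two ends of the path at ωB97M-V/def2-TZVP//B3LYP-D3(BJ)/def2-SVP in the gas phase that comes to 16.0 kcal/mol. For the closure itself the result is a 50.1 kcal/mol barrier in electronic energy above the minimum at the reactant end of the path at ωB97M-V/def2-TZVP//B3LYP-D3(BJ)/def2-SVP in the gas phase. Set against that value, the blind forecast of 40.0 kcal/mol for the barrier in electronic energy above the minimum at the reactant end of the path at ωB97M-V/def2-TZVP//B3LYP-D3(BJ)/def2-SVP in the gas phase was 10.1 kcal/mol too low.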